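The nitrone `C=CC[N+:8](=[CH2:1])[O-:5]` carries an allyl group on N8, an unsubstituted methylene end C1 and the formally negative oxygen O5. The alkene `C/[CH:2]=[CH:9]/C(F)(F)F` bears a methyl group on C2 and a trifluoromethyl group on C9, on opposite sides of the double bond. In the product `C=CC[N:8]1[CH2:1][C@H:9](C(F)(F)F)[C@@H:2](C)[O:5]1` a ring of five atoms is drawn. C1-C9 forms and O5-C2 forms in the same step, while C1-N8 drops to a single bond and C9-C2 drops to a single bond. At the exo transition state the reacting atoms form a ring of five atoms. Endo and exo go by the alkene's methyl group here, and not by its trifluoromethyl group.

The forecaster reasoned that an alkene with a substituent on each carbon should react less readily than a terminal one. It reasoned that the trifluoromethyl group would offset part of this penalty, so the barrier was expected somewhat above that of an unsubstituted case. For the reaction energy, the forecaster argued that trading two pi bonds for two sigma bonds should release energy, and that the lost conjugation of the nitrone would take back a part of it.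

For the energies a convention is needed: the level is ωB97M-V/def2-TZVP//B3LYP-D3(BJ)/def2-SVP in the gas phase and the energies are given in electronic energy, unless something else is named; a barrier is counted from the separated molecules. The calculation finds a barrier in electronic energy above the separated molecules at ωB97M-V/def2-TZVP//B3LYP-D3(BJ)/def2-SVP in the gas phase that comes to 7.4 kcal/mol. On the height of the saddle point, the blind forecast of 16.0 kcal/mol for the barrier in electronic energy above the separated molecules at ωB97M-V/def2-TZVP//B3LYP-D3(BJ)/def2-SVP in the gas phase came out 8.6 kcal/mol too high. The product side shows a reaction energy of -38.6 kcal/mol in electronic energy between the separate, relaxed molecules of the two sides at ωB97M-V/def2-TZVP//B3LYP-D3(BJ)/def2-SVP in the gas phase. The blind forecast of -30.0 kcal/mol for the reaction energy in electronic energy between the separate, relaxed molecules of the two sides at ωB97M-V/def2-TZVP//B3LYP-D3(BJ)/def2-SVP in the gas phase came out 8.6 kcal/mol too high.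

The same saddle point can be quoted in other kinds of energy. With vibrations included, going from electronic energy to electronic energy with zero-point energy at B3LYP-D3(BJ)/def2-SVP in the gas phase raises the barrier, counted from the separated molecules, by 1.7 kcal/mol. Next, going from electronic energy to enthalpy at B3LYP-D3(BJ)/def2-SVP in the gas phase moves the barrier, counted from the separated molecules, by 1.0 kcal/mol, which counts as about the same. The free energy is a barrier in free energy (harmonic, 1 atm) above the separated molecules at ωB97M-V/def2-TZVP//B3LYP-D3(BJ)/def2-SVP in the gas phase that comes to 22.7 kcal/mol. With the low modes treated differently one obtains a barrier in free energy (low modes after Grimme, 1 atm) above the separated molecules at ωB97M-V/def2-TZVP//B3LYP-D3(BJ)/def2-SVP in the gas phase that comes to 23.3 kcal/mol. The standard state of a free energy for dissolved species is a fixed concentration of one mole per litre in place of a fixed gas pressure. In that state the computed value is a barrier in free energy (harmonic, 1 M) above the separated molecules at ωB97M-V/def2-TZVP//B3LYP-D3(BJ)/def2-SVP in the gas phase that comes to 20.8 kcal/mol.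

On the same geometries, the barrier in electronic energy above the separated molecules in the gas phase, always with the saddle point and the minima on both sides as optimised at B3LYP-D3(BJ)/def2-SVP, comes to 1.1 kcal/mol at B3LYP-D3(BJ)/def2-SVP, 0.1 kcal/mol at PBE0-D3(BJ)/def2-SVP, 7.5 kcal/mol at ωB97X-D/6-311+G(d,p), 3.4 kcal/mol at ωB97X-D/def2-SVP and 7.4 kcal/mol at ωB97M-V/def2-TZVP. Among the levels, set against B3LYP-D3(BJ)/def2-SVP, ωB97X-D/6-311+G(d,p)//B3LYP-D3(BJ)/def2-SVP raises the barrier, counted from the separated molecules, by 6.4 kcal/mol, both in electronic energy in the gas phase. Turning to continuum media, going from the gas phase to the SMD (solvation model based on density) continuum model of toluene at B3LYP-D3(BJ)/def2-SVP, in electronic energy, raises the barrier, counted from the separated molecules, by 2.1 kcal/mol. For the second solvent, going from the gas phase to the SMD (solvation model based on density) continuum model of acetonitrile at B3LYP-D3(BJ)/def2-SVP, in electronic energy, raises the barrier, counted from the separated molecules, by 3.4 kcal/mol.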